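`C=[CH:4][C:5](=O)[O:2][C:9](=O)CN`

Four atoms carry all the change in this step, and at the saddle point they stand in a ring of four: C4, C5, O2 and C9. What has to be known before any energy is asked for? The connections. The whole step is `C=[CH:4][C:5](=O)[O:2][C:9](=O)CN>>C=[CH:4][C:9](=O)CN.O=[C:5]=[O:2]`. In the reactant `C=[CH:4][C:5](=O)[O:2][C:9](=O)CN` the vinyl carbon C4 is bonded to the carbonyl carbon C5. C5 is bonded to the bridging oxygen O2, and O2 to the second carbonyl carbon C9, which bears the aminomethyl group. The products are the ketone `C=[CH:4][C:9](=O)CN` and carbon dioxide, `O=[C:5]=[O:2]`.

Which bonds must change to get there? C9-C4 forms. C5-C4 breaks. C9-O2 breaks. C5-O2 rises to a double bond, and with that carbon dioxide is set free. The vinyl group passes from one carbonyl carbon to the other.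

Where do the structures come from? The saddle point and the minima on both sides of it were optimised at B3LYP-D3(BJ)/def2-SVP in the gas phase; each further level is a single point on those structures.

The sceptic's questions are then plain. How high is the barrier at the level of the geometries? What do the two further levels give for the same saddle point? By how much does each differ from the first? Before any answer, the convention: unless something else is named, an energy here is an electronic energy at B3LYP-D3(BJ)/def2-SVP in the gas phase, and a barrier is counted from the minimum at the reactant end of the path.

For the climb to the four-membered ring of reacting atoms, the barrier in electronic energy above the minimum at the reactant end of the path in the gas phase, always with the saddle point and the minima on both sides as optimised at B3LYP-D3(BJ)/def2-SVP, comes to 51.5 kcal/mol at B3LYP-D3(BJ)/def2-SVP, 58.6 kcal/mol at M06-2X/def2-TZVP and 57.1 kcal/mol at ωB97M-V/def2-TZVP.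

And what lies at the far end of the path, once carbon dioxide has left? The level of the geometries finds a reaction energy in electronic energy between the minima at the two ends of the path at B3LYP-D3(BJ)/def2-SVP in the gas phase that comes to -10.8 kcal/mol. The next level in turn yields a reaction energy in electronic energy between the minima at the two ends of the path at M06-2X/def2-TZVP//B3LYP-D3(BJ)/def2-SVP in the gas phase that comes to -11.2 kcal/mol. The third level has a reaction energy in electronic energy between the minima at the two ends of the path at ωB97M-V/def2-TZVP//B3LYP-D3(BJ)/def2-SVP in the gas phase that comes to -12.3 kcal/mol.

There remain the shifts of the barrier against the geometries' own level, taken in the same order. In electronic energy in the gas phase, the change from B3LYP-D3(BJ)/def2-SVP to M06-2X/def2-TZVP//B3LYP-D3(BJ)/def2-SVP raises the barrier, counted from the minimum at the reactant end of the path, by 7.2 kcal/mol. In electronic energy in the gas phase, the change from B3LYP-D3(BJ)/def2-SVP to ωB97M-V/def2-TZVP//B3LYP-D3(BJ)/def2-SVP raises the barrier, counted from the minimum at the reactant end of the path, by 5.7 kcal/mol.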